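The reacting atoms in this pair carry one aryl ring and two hydrogens, and that is all: `CCOc1cccc([C:4]#[N+:3][S-:9])c1.[CH:8]#[CH:7]>>CCOc1cccc(-[c:4]2[n:3][s:9][cH:7][cH:8]2)c1`. The step drawn here, read from left to right, is a 1,3-dipolar cycloaddition of a nitrile sulfide to an alkyne.

Take the aryl partner, `CCOc1cccc([C:4]#[N+:3][S-:9])c1`. Its reacting end is a chain of three atoms, C4, N3 and S9. C4 is joined to the aryl ring on one side and to N3 by a triple bond on the other. N3 carries the formal plus charge and has C4 and S9 as its two neighbours. S9 stands at the open end of the chain, carries the formal minus charge and has N3 as its one neighbour. The benzene ring bears an ethoxy group, meta to the ring carbon that holds C4, so one ring carbon lies between the two substituted positions. The two ring positions right next to the carbon that holds C4 carry hydrogen. The ethoxy oxygen is attached directly to the ring, and it is not one of the reacting atoms.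

The other partner, `[CH:8]#[CH:7]`, is acetylene itself. C8 and C7 are joined by a triple bond, and each carries one hydrogen and no other group. Each carbon looks identical as drawn, so it makes no difference to the product which of them goes to which end of the chain; the labels simply keep track.

Now the changes. Two bonds form. C4-C8 is a new carbon-carbon bond, joining the aryl-bearing carbon to one acetylene carbon. S9-C7 is a new bond from sulfur to the other acetylene carbon. No bond breaks: every atom of both partners is still there in `CCOc1cccc(-[c:4]2[cH:8][cH:7][s:9][n:3]2)c1`, and nothing leaves. C4-N3, drawn as a triple bond on the left, is a bond of the ring on the right, and C8-C7, also drawn triple on the left, is a ring bond there too. The link between nitrogen and sulfur stands in both drawings.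

The product is an isothiazole, with a five-membered ring holding one nitrogen, one sulfur and three carbons. Going round it from the aryl-bearing carbon, the atoms run C4, N3, S9, C7, C8, and back to C4. The aryl group stays on C4 with its ethoxy group unchanged. C7 and C8 keep their hydrogens, with C7 next to sulfur and C8 next to C4. The formal charges of the left-hand side are gone, and the product is drawn neutral.

Energies are electronic, at B3LYP-D3(BJ)/def2-SVP in the gas phase, counted from the complex of the two partners; how far a bond has come means the share made of its change in Wiberg bond order between the path's two ends. The step has a barrier of 12.5 kcal/mol and a reaction energy of -76.6 kcal/mol. The saddle point in numbers: C4-C8 2.27 Å (bond order 0.24) and S9-C7 2.77 Å (bond order 0.22). 19%: so far, on the mean, the two forming bonds have come at the saddle point; over 205 steps of the class, computed alike, the median is 18%, and the middle eight tenths run from 16% to 20%: this step lies at the upper edge of that span, within a point of its end. Up to a reaction energy of -75.4 kcal/mol, their median, these steps make up the more downhill half, with saddle points at a median of 17%; the other half at 19%: in this class the bonds have come less far at the saddle points of the more downhill steps; this step is of the more downhill half. Its class beside two others computed alike, in the order of their median reaction energies; each gives that median and the median of how far the bonds have come at the saddle points: this step's own class, 205 steps: -75.4 kcal/mol, 18%; 162 steps of the kind a [3,3]-sigmatropic rearrangement of an allylic cyanate or thiocyanate to an isocyanate or isothiocyanate: -29.8 kcal/mol, 38%; 210 steps of the kind an electrocyclic ring opening of a cyclobutene: -9.5 kcal/mol, 45%. Within 2 points of the median of this step's class: there lie eight of ten or more of its steps, and so much a next step of the class has to allow for; less far the more downhill that next step is.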